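Question: what barriers do the four ring closures between `C=CC(=C)F` and `O=CCF` have, and what goes with those barriers?

Begin with the drawn structures. In the labelled diene `F[C:3]([CH:8]=[CH2:6])=[CH2:9]`, fluorine sits on the internal carbon C3. The methylene end C9 is bonded directly to C3, and the methylene end C6 is bonded to C8. In the labelled aldehyde `FC[CH:2]=[O:5]`, the carbonyl carbon C2 carries the fluoromethyl group and is double-bonded to O5.

Two bonds must form, and there are two ways to pair the ends. The para pattern is drawn as `F[C:3]([CH:8]=[CH2:6])=[CH2:9].FC[CH:2]=[O:5]>>FC[C@H:2]1[CH2:6][CH:8]=[C:3](F)[CH2:9][O:5]1`: C6-C2 and C9-O5 form, giving a product such as `FC[C@H]1CC=C(F)CO1`. The meta pattern is drawn as `F[C:3]([CH:8]=[CH2:6])=[CH2:9].FC[CH:2]=[O:5]>>FC[C@@H:2]1[CH2:9][C:3](F)=[CH:8][CH2:6][O:5]1`: C9-C2 and C6-O5 form, giving a product such as `FC[C@@H:2]1[CH2:9][C:3](F)=[CH:8][CH2:6][O:5]1`. Each pattern goes by two names, endo and exo, with the same bonds made. On all four paths the reacting atoms form a ring of six atoms at the transition state. In both drawn products, C8-C3 rises to a double bond, while C6-C8, C3-C9 and C2-O5 drop to single bonds.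

The forecaster reasoned that the lone pairs of fluorine would let C9 push electron density into a forming bond. The forecaster judged that C2 would be the electrophilic end of the aldehyde and that C9-C2 and C6-O5 should form. The forecaster argued that the para paths would force O5 onto C9 beside the electron-poor fluorinated carbon. The forecaster expected that both meta paths would lie below both para paths. The forecaster thought that the fluoromethyl group would gain nothing electronic in the endo form and would pay a small penalty there. The forecaster expected that exo would lie below endo within each pattern. The full forecast would have the barriers rise from exo meta through endo meta and exo para to endo para.

Unless the sentence names something else, read every energy as electronic energy at ωB97M-V/def2-TZVP on geometries from B3LYP-D3(BJ)/def2-SVP in the gas phase and every barrier as measured from the separated molecules. The blind forecast that the barriers would rise in the order the exo meta path, the endo meta path, the exo para path and the endo para path does not hold: in rising order of the barrier in electronic energy above the separated molecules at ωB97M-V/def2-TZVP//B3LYP-D3(BJ)/def2-SVP in the gas phase: the endo meta path, 20.9 kcal/mol; the exo meta path, 22.6 kcal/mol; the endo para path, 25.9 kcal/mol; the exo para path, 27.5 kcal/mol.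

Within the meta pattern, the endo meta path is favoured over the exo meta path, of the paths computed, and the barrier in electronic energy above the separated molecules at ωB97M-V/def2-TZVP//B3LYP-D3(BJ)/def2-SVP in the gas phase of the exo meta path lies 1.7 kcal/mol above that of the endo meta path. Across the two patterns, the barrier in electronic energy above the separated molecules at ωB97M-V/def2-TZVP//B3LYP-D3(BJ)/def2-SVP in the gas phase of the endo para path lies 5.0 kcal/mol above that of the endo meta path. The remaining comparison is with the exo form: the barrier in electronic energy above the separated molecules at ωB97M-V/def2-TZVP//B3LYP-D3(BJ)/def2-SVP in the gas phase of the exo para path lies 6.6 kcal/mol above that of the endo meta path.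

Next come the transition states. By bond order is meant the Wiberg bond order in the IAO basis, at B3LYP-D3(BJ)/def2-SVP. The transition state is central in all four paths.

Take the meta structures, where C9 meets C2 and C6 meets O5. C9-C2 has covered 48% of the way to its product bond order at the transition state of the endo meta path, and C6-O5 has covered 33% of the way to its product bond order. At the transition state of the endo meta path, C6-O5 is less advanced than C9-C2. The exo partner has the same two bonds in the making: C9-C2 has covered 49% of the way to its product bond order at the transition state of the exo meta path, and C6-O5 has covered 32% of the way to its product bond order. At the transition state of the exo meta path, C6-O5 is less advanced than C9-C2.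

The para structures pair the ends the other way. C6-C2 has covered 49% of the way to its product bond order at the transition state of the endo para path, and C9-O5 has covered 35% of the way to its product bond order. For the exo partner, C6-C2 has covered 47% of the way to its product bond order at the transition state of the exo para path, and C9-O5 has covered 35% of the way to its product bond order.

One figure per structure describes how evenly the two new bonds are forming. The meta structures have a synchronicity of 0.81 at the transition state of the endo meta path and a synchronicity of 0.79 at the transition state of the exo meta path. The para structures have a synchronicity of 0.84 at the transition state of the endo para path and a synchronicity of 0.86 at the transition state of the exo para path.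

A second set of barriers comes from the method of the geometries. The meta paths have a 15.1 kcal/mol barrier in electronic energy above the separated molecules at B3LYP-D3(BJ)/def2-SVP in the gas phase on the endo meta path and a 17.0 kcal/mol barrier in electronic energy above the separated molecules at B3LYP-D3(BJ)/def2-SVP in the gas phase on the exo meta path. The para paths have a 19.7 kcal/mol barrier in electronic energy above the separated molecules at B3LYP-D3(BJ)/def2-SVP in the gas phase on the endo para path and a 21.3 kcal/mol barrier in electronic energy above the separated molecules at B3LYP-D3(BJ)/def2-SVP in the gas phase on the exo para path.

Now the reaction energies. In rising order of the reaction energy in electronic energy between the separate, relaxed molecules of the two sides at ωB97M-V/def2-TZVP//B3LYP-D3(BJ)/def2-SVP in the gas phase: the exo meta path, -29.7 kcal/mol, and the endo meta path, -29.5 kcal/mol, about the same; the endo para path, -28.4 kcal/mol, and the exo para path, -28.4 kcal/mol, about the same.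

Does the reaction energy go along with the barrier here?

Among the four paths, in every pair that differs in both, the lower barrier in electronic energy above the separated molecules at ωB97M-V/def2-TZVP//B3LYP-D3(BJ)/def2-SVP in the gas phase goes with the lower reaction energy between the separate, relaxed molecules of the two sides; in two further pairs the barrier differs though the reaction energy does not.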